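Let us start with the groups on the reacting atoms, as the board shows them: `C[Si-:1](C)[S@H+:8]C1(c2cccc(Cl)c2)CC1>>C[SiH:1](C)[S:8]C1(c2cccc(Cl)c2)CC1`. On the left, Si1 carries two methyl groups and a formal negative charge. Its neighbour S8 carries a formal positive charge and holds H8. The remaining substituent on S8 is a carbon of a three-membered ring. That ring carbon also bears a phenyl ring with a chlorine in the meta position. On the right, both formal charges are gone, and the hydrogen sits on silicon.

As drawn, from left to right, this step is a shift of a hydrogen from sulfur to silicon in the Lewis adduct of a silylene with a single thiol molecule, the second half of the insertion into the S-H bond, computed in the gas phase.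

The drawing asks for one new bond, Si1-H8, and one lost bond, S8-H8. Silicon and sulfur stay bonded in both structures, and H8 has to cross from one to the other. How long are the two bonds to H8 at the saddle point? Where does that point lie between the two ends? How high is it, and where does the step end?

We begin at the left end of the path, with S8-H8 measuring 1.35 Å at the reactant end of the path. The saddle point, which has a single imaginary frequency of 738i cm-1, shows Si1-H8 at 1.67 Å and S8-H8 at 1.64 Å at the transition state. The path closes with Si1-H8 measuring 1.49 Å at the product end of the path. Which bond carries the motion across the saddle point? Of the stretching of the two forming and breaking bonds in the imaginary mode, S8-H8 makes up 70%.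

For a measure of progress we turn to bond orders and charges: the charges are IAO charges and the bond orders are of Wiberg's kind, in the IAO basis, at B3LYP-D3(BJ)/def2-SVP. Which of the two bonds has come further? Si1-H8 has made 59% of its change in bond order at the transition state, and S8-H8 has made 58% of its change in bond order. Si1-H8 and S8-H8 are about equally far along at the transition state, and the saddle point is central. What about the link between the two heavy atoms? Here the saddle point has Si1-S8 with a bond order of 0.62 at the transition state.

Where does the charge go as H8 crosses? For silicon we set 0.27 e on Si1 at the reactant end of the path beside 0.55 e on Si1 at the transition state. For sulfur the pair is 0.18 e on S8 at the reactant end of the path and -0.09 e on S8 at the transition state. The travelling atom itself has 0.09 e on H8 at the reactant end of the path and 0.04 e on H8 at the transition state.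

Now we need energies. What follows is enthalpy at ωB97M-V/def2-TZVP on geometries from B3LYP-D3(BJ)/def2-SVP in the gas phase, with each barrier counted from the reactant at its lowest located minimum, wherever nothing else is named. How high is the climb to this saddle point? The calculation gives a barrier of 13.2 kcal/mol at ωB97M-V/def2-TZVP//B3LYP-D3(BJ)/def2-SVP in the gas phase, in enthalpy, above the reactant at its lowest located minimum. And where does the step end? It closes with a -55.3 kcal/mol reaction energy at ωB97M-V/def2-TZVP//B3LYP-D3(BJ)/def2-SVP in the gas phase, in enthalpy, between the reactant and the product, each at its lowest located minimum.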